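`C[C@@:4]1(c2cccc(Cl)c2)[CH:6]=[CH:3][O:7]1>>C/[C:4](c1cccc(Cl)c1)=[CH:6]/[CH:3]=[O:7]`

`C[C@@:4]1(C(F)F)[CH:6]=[CH:3][O:7]1>>C/[C:4](C(F)F)=[CH:6]/[CH:3]=[O:7]`

As drawn, from left to right, either reaction is a four-electron ring opening of a 2H-oxete.

The single change between the two structures is the group on C4: the 3-chlorophenyl member carries a 3-chlorophenyl group there, and the difluoromethyl member carries a difluoromethyl group. Each reactant is a four-membered ring that holds one oxygen atom and one carbon-carbon double bond. Around that ring, C4 is bonded to C6, C6 is doubly bonded to C3, C3 is bonded to O7, and O7 closes the ring back to C4. In both members C4 also bears a methyl group, so it has four single bonds. The bond changes are the same in both reactions. O7-C4 breaks, and the ring opens; no new bond between two separate atoms is drawn. In the same step C6-C4 rises to a double bond, C3-C6 drops to a single bond, and O7-C3 rises to a double bond. The changed group sits directly on C4, an atom at one end of the breaking bond. Each product is an open-chain unsaturated aldehyde, with C3 as the aldehyde carbon and O7 as its oxygen, and with the methyl group and the changed group both on C4.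

Every barrier below is computed at B3LYP-D3(BJ)/def2-SVP in the gas phase; both kinds of energy rest on the geometries computed at B3LYP-D3(BJ)/def2-SVP, and the harmonic frequencies are computed there too; no lower barrier is named where the two lie within 1.0 kcal/mol; for either member a barrier is the height above the reactant at its lowest located minimum; the free energies are for 298.15 K, each molecule taken as an ideal gas at 1 atm.

In electronic energy the calculation gives 21.9 kcal/mol for the 3-chlorophenyl member and 24.8 kcal/mol for the difluoromethyl member; the gap is 2.9 kcal/mol, and the lower barrier is the 3-chlorophenyl member's.

The 3-chlorophenyl member's barrier stands at 20.0 kcal/mol and the difluoromethyl member's at 22.0 kcal/mol in free energy; between the two lies a gap of 2.0 kcal/mol, the 3-chlorophenyl member being the lower.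

With the change of the kind of energy the 3-chlorophenyl member's barrier moves by -1.9 kcal/mol and the difluoromethyl member's by -2.8 kcal/mol; with its sign, as the difluoromethyl member's barrier less the 3-chlorophenyl member's, the gap reads +2.9 kcal/mol and then +2.0 kcal/mol: a move of 0.9 kcal/mol.

Among 368 counted pairs that 264 reactions of the class form, barriers move by 1.9 kcal/mol in the median, gaps by 0.4 kcal/mol, each taken without its sign; in eight of ten pairs the gap moves by 1.0 kcal/mol at most; counted over the 296 pairs whose gap is called in electronic energy: the same order in free energy in 282, the other order in none, too close to call in 14; this pair is among those counted.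

Where a further pair of the class comes in, the gap in electronic energy stands for the gap in free energy, give or take 1.0 kcal/mol in eight cases of ten; against a gap's 0.4 kcal/mol, a barrier's own median move is 1.9 kcal/mol: twice as much or more; the 1.0 kcal/mol comes from the spread of the gaps' moves and holds nothing of the error of the harmonic treatment.

Here the gap moves by 0.9 kcal/mol and so lies within the 1.0 kcal/mol that eight of ten keep; and the order stands: the lower barrier is the 3-chlorophenyl member's in electronic energy and in free energy.

How often such an estimate holds was counted on some computed cases of the class; for further cases it may hold less often.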